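Bonds to deal with in `COC(=O)[C:2]1=[CH:6][C@H:4]2CC(C)(C)[C@@H:1]1[O:7][C:5]2=O>>COC(=O)[C:2]1=[CH:1]C(C)(C)C[CH:4]=[CH:6]1.O=[C:5]=[O:7]`: C4-C5 breaks, C1-O7 breaks, and no bond forms between atoms that start apart. Notes on the reactant, going by the drawing. It has a six-membered carbon ring: C2, C6, C4, a methylene carbon, a quaternary carbon with two methyl groups, then C1, closing back to C2. C2 and C6 share the ring's double bond. C2 carries the methyl ester group and C6 has one hydrogen. C1 and C4 are linked a second way as well, through a short chain: C1 holds O7, O7 holds the carbonyl carbon C5, and C5 holds C4. C1 and C4 each have one hydrogen. The quaternary carbon stands next to C1, the methylene carbon next to C4. Two molecules come out. C5 leaves with O7 and its carbonyl oxygen as carbon dioxide, and O7-C5 rises to a double bond. The remaining ring is a cyclohexadiene: C2-C1 rises to a double bond, C4-C6 rises to a double bond, and C6-C2 drops to a single bond. C1 has given up its oxygen and C4 its carbonyl carbon, and each is now an alkene carbon with one hydrogen. A card (the numbers of one class's reactions, counted together) of this reaction's class rests on 30 reactions that we have computed ourselves; each is, as drawn, a retro-Diels-Alder loss of carbon dioxide from the bicyclic adduct of a 2-pyrone and an alkene; they all start from the adduct of 2-pyrone or methyl 2-pyrone-5-carboxylate and a 1,1-disubstituted alkene. At ωB97M-V/def2-TZVP//B3LYP-D3(BJ)/def2-SVP in the gas phase, all energies are electronic; a barrier counts from the minimum at the reactant end of the path. From 35.9 kcal/mol to 39.7 kcal/mol run the middle eight tenths of the card's barriers; the median of all is 38.0 kcal/mol. As an estimate for a member left out, the median of the others has a mean absolute error of 1.2 kcal/mol; for 80% of the members it lies within two kcal/mol. The other members' median gives this reaction 37.9 kcal/mol. The calculation on this reaction itself puts the barrier at 39.1 kcal/mol. This barrier lies inside the span in which eight of ten of the card's barriers lie. The estimate came out 1.2 kcal/mol too low, a miss about as large as the card's mean error of 1.2 kcal/mol. At the saddle point, C4-C5: between 1.77 Å and 1.84 Å in eight of ten of the card's reactions, 1.81 Å by the card's estimate, 1.83 Å in the calculation; C1-O7: between 2.11 Å and 2.23 Å in eight of ten of the card's reactions, 2.16 Å by the card's estimate, 2.16 Å in the calculation.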